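Question: for the reaction `CCOC(=O)[C:9]#[N+:4][O-:2].COC[CH:7]=[CH2:8]>>CCOC(=O)[C:9]1=[N:4][O:2][C@H:7](COC)[CH2:8]1`, which bonds change, and how high is the barrier of this step?

Answer: the ring of atoms in which the bonds change has five members at the saddle point: C9, N4, O2, C7 and C8. Three of them, C9, N4 and O2, form the chain of the nitrile oxide `CCOC(=O)[C:9]#[N+:4][O-:2]`. C9 carries the ethyl ester group and a triple bond to N4. N4 bears the positive formal charge and a single bond to O2, and O2 bears the negative formal charge. The other two atoms, C7 and C8, are the alkene carbons of the allyl ether `[CH2:8]=[CH:7]COC`. C8 is the methylene end, and C7 is the inner carbon, which carries the methoxymethyl group.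

The ends of the chain are C9 and O2, and the ends of the alkene are C8 and C7. The product `CCOC(=O)[C:9]1=[N:4][O:2][C@H:7](COC)[CH2:8]1` shows how they pair: C9 is bonded to C8, and O2 is bonded to C7. So C9-C8 forms and O2-C7 forms. The triple bond C9-N4 drops to a double bond, and C8-C7 drops to a single bond. N4-O2 is drawn as a single bond on both sides of the arrow, and the formal charges on N4 and O2 are gone in the product.

The product is an isoxazoline, a ring of five atoms in which oxygen is bonded to nitrogen. The oxygen stands on the substituted alkene carbon, C7, and C8 is the ring methylene between C7 and C9. Both new bonds belong to the same step, no hydrogen moves, and every atom of both partners stays in the product. C7 is the one stereocentre of the drawn product.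

Each number in a solvent rests on single points at the gas-phase geometries, in electronic energy at B3LYP-D3(BJ)/def2-SVP, and is set against the gas phase; the barrier is counted from the complex of the two partners; up to 0.5 kcal/mol counts as about the same.

The calculation finds a barrier of 11.1 kcal/mol in the gas phase for this step.

Acetonitrile raises the barrier by 0.3 kcal/mol in the conductor-like model and raises it by 0.1 kcal/mol in SMD: both count as about the same as in the gas phase.

C9 keeps its ester group in the product.

Toluene raises the barrier by 0.2 kcal/mol in the conductor-like model and raises it by 0.1 kcal/mol in SMD: both count as about the same as in the gas phase.

Between the two solvents in the conductor-like model the barrier differs by 0.1 kcal/mol, which counts as about the same.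

C7 keeps its methoxymethyl group in the product.

By charge is meant the IAO charge.

The labelled atoms are C9, N4 and O2 of the nitrile oxide and C7 and C8 of the allyl ether; at them C9-C8 and O2-C7 form, C9-N4 drops to a double bond and C8-C7 drops to a single bond.

Signs aside, the labelled atoms bear 0.16 e less charge at the transition state than at the reactant end of the path.

Take 100 steps computed alike whose labelled atoms bear over 0.10 e less charge, signs aside, at the transition state: acetonitrile in the conductor-like model lowers the barrier in 31 of them, leaves it about the same in 36 and raises it in 33; this step is among the 36 with about the same barrier; in SMD acetonitrile leaves this step's barrier about the same.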